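The ring of atoms in which the bonds change is assembled in the reaction `Br[C:4]#[N+:5][O-:6].C[C:9](c1ncco1)=[O:8]>>C[C@@:9]1(c2ncco2)[O:6][N:5]=[C:4](Br)[O:8]1`. As drawn, from left to right, this step is a 1,3-dipolar cycloaddition of a nitrile oxide to a carbonyl group. The nitrile oxide `[O-:6][N+:5]#[C:4]Br` contributes the chain C4, N5, O6. In it C4 carries bromine and is triply bonded to N5, N5 bears a formal positive charge, and O6, joined to N5 by a single bond, bears a formal negative charge. The ketone `C[C:9](=[O:8])c1ncco1` contributes C9 and O8, joined by a double bond. At the saddle point the reacting atoms C4, N5, O6, C9 and O8 form a ring of five atoms. Two bonds form: C4-O8 joins the carbon end of the nitrile oxide to the carbonyl oxygen, and O6-C9 joins its oxygen end to the carbonyl carbon. No bond of the drawn structures is lost. C4-N5 drops to a double bond, and O8-C9 drops to a single bond. O6-N5 is drawn as a single bond on both sides of the arrow. The product `C[C@@:9]1(c2ncco2)[O:6][N:5]=[C:4](Br)[O:8]1` holds a five-membered ring that runs from C9 through O6, N5 and C4 to O8 and back to C9, and it carries no formal charge on N5 or O6. The substituents at the reacting atoms stay in place on both sides of the arrow. Bromine is the one group on C4. C9 bears a methyl group and an oxazole ring, and that ring is attached through its carbon lying between the ring nitrogen and the ring oxygen. The atom next to C9 on that side therefore has two ring heteroatoms as neighbours. The oxazole ring is drawn unchanged in the product, where it stands as a second five-membered ring beside the new one. In the product C9 carries four different groups, namely the methyl group, the oxazole ring, O6 and O8, and it is drawn with one configuration. How far a bond has come means the share that it has made of its change in Wiberg bond order between the path's two ends; energies are electronic, at B3LYP-D3(BJ)/def2-SVP, in the gas phase, counted from the complex of the two partners. 16.5 kcal/mol up to the saddle point, -24.6 kcal/mol from end to end of the path. The saddle point in numbers: C4-O8 1.92 Å (bond order 0.33) and O6-C9 2.23 Å (bond order 0.24). 28%: so far, on the mean, the two forming bonds have come at the saddle point; over 56 steps of the class, computed alike, the median is 30%, and the middle eight tenths run from 27% to 31%: this step lies at the lower edge of that span, within a point of its end. Cut in two at their median reaction energy, -28.4 kcal/mol, these steps part so: the more downhill half has its saddle points at a median of 29%, the other half at 31%: in this class the bonds have come less far at the saddle points of the more downhill steps; this step is of the less downhill half. Three classes, computed alike and ordered by their median reaction energies, each with that median and, behind it, the median of how far the bonds have come at its saddle points: 286 steps of the kind a [4+2] cycloaddition of an alpha-oxoketene with an alkyne to a 4H-pyran-4-one: -58.4 kcal/mol, 24%; this step's own class, 56 steps: -28.4 kcal/mol, 30%; 210 steps of the kind an electrocyclic ring opening of a cyclobutene: -9.5 kcal/mol, 45%. Eight of ten or more of the steps of this step's class keep within 3 points of its median; allow for as much on a next step of the class; less far the more downhill that next step is. This step's reaction energy is better taken from ωB97M-V/def2-TZVP, which on the same geometries gives -35.6 kcal/mol. At ωB97M-V/def2-TZVP the median reaction energy for this step's class would be about -38 kcal/mol in place of -28.4 kcal/mol.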